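`O=[N+]([O-])/[C:6](=[CH:5]/[CH:3]=[CH2:9])[CH:4]=[CH2:7]>>O=[N+]([O-])[C:6]1=[CH:4][CH2:7][CH2:9][CH:3]=[CH:5]1`

`N#Cc1cccc(/[C:6](=[CH:5]/[CH:3]=[CH2:9])[CH:4]=[CH2:7])c1>>N#Cc1cccc([C:6]2=[CH:4][CH2:7][CH2:9][CH:3]=[CH:5]2)c1`

The two reactions shown share their class: either one, taken from left to right as drawn, is a 6 pi electrocyclic ring closure.

Both reactions share a chain of six carbon atoms, in the sequence C9, C3, C5, C6, C4, C7, and the same change of bonds along it. On the left-hand side of the nitro member and of the 3-cyanophenyl member stands this open chain, with three double bonds and one substituent. On the right-hand side of each stands a molecule with a six-membered ring. The right-hand side has one bond that the left-hand side lacks: C9-C7, a new carbon-carbon single bond that joins the two ends of the chain and closes the ring. No bond breaks outright: every pair of atoms joined on the left-hand side stays joined on the right-hand side. Each of C9-C3, C5-C6 and C4-C7 drops to a single bond; each of C3-C5 and C6-C4 rises to a double bond. The one group that is changed is the substituent on C6: a nitro group, bonded through its nitrogen atom, in the nitro member, and a 3-cyanophenyl group, bonded through a ring carbon atom, in the 3-cyanophenyl member. On both sides the group stands on C6, an atom shared by C5-C6 and C6-C4, two of the bonds that change. As for the new bond, C6 is neither of its ends; C4 stands between C6 and C7. The cyano group of the 3-cyanophenyl member stands on the phenyl ring, off the chain.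

Lower means more negative or less positive, and a lower member is named only where the two differ by more than 1.0 kcal/mol; what is compared throughout is the electronic reaction energy in the gas phase; the same structures, those optimised at B3LYP-D3(BJ)/def2-SVP, are used at both levels; both reaction energies are defined alike: the difference between the reactant and the product, each at its lowest located minimum, with the left-hand side subtracted. At B3LYP/def2-SVP, -19.7 kcal/mol is computed as the reaction energy of the nitro member, -18.1 kcal/mol as that of the 3-cyanophenyl member; the difference comes to 1.6 kcal/mol, and the lower value belongs to the nitro member. At B3LYP-D3(BJ)/def2-SVP the reaction energy of the nitro member is -21.0 kcal/mol and that of the 3-cyanophenyl member -18.8 kcal/mol; the two differ by 2.2 kcal/mol, with the nitro member the lower. The 3-cyanophenyl member's reaction energy less the nitro member's equals the energy of an exchange on paper, in which the 3-cyanophenyl member's reaction runs forwards and the nitro member's backwards. On going from B3LYP/def2-SVP to B3LYP-D3(BJ)/def2-SVP the reaction energy of the nitro member shifts by -1.3 kcal/mol, the one of the 3-cyanophenyl member by -0.7 kcal/mol; the difference reads +1.6 kcal/mol at B3LYP/def2-SVP and +2.2 kcal/mol at B3LYP-D3(BJ)/def2-SVP and so changes by 0.6 kcal/mol. Within the class (108 counted pairs from 88 reactions), 0.4 kcal/mol is the median size of a difference's change, 1.0 kcal/mol that of a reaction energy's shift; in eight pairs out of ten the change is 1.0 kcal/mol or less; a lower member can be named at B3LYP/def2-SVP in 78 pairs: at B3LYP-D3(BJ)/def2-SVP the same member is lower in 75, the other in none, and the call is too close in 3; this pair was itself counted. On a further pair from this class, the difference at B3LYP/def2-SVP is kept as the estimate at B3LYP-D3(BJ)/def2-SVP, with 1.0 kcal/mol either way covering eight cases out of ten; the ranking is kept in 75 of 78 ranked pairs; single reaction energies are shifted at least twice as much, 1.0 kcal/mol against 0.4 kcal/mol in the median; the counts compare one setting with the other and give no verdict on either level. For this pair the rule is off by 0.6 kcal/mol, a miss within the 1.0 kcal/mol that covers eight pairs in ten; and the nitro member keeps the lower reaction energy from B3LYP/def2-SVP to B3LYP-D3(BJ)/def2-SVP.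

How often such an estimate holds was counted on some computed cases of the class; for further cases it may hold less often.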